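Which bonds have to be made and broken in `N#CC[N+:4]([B-:7](F)(F)[CH2:6][CH:2]=[CH2:9])=[CH2:3]>>N#CC[N:4]([B:7](F)F)[CH2:3][CH2:9][CH:2]=[CH2:6]`?

C9-C3 has to be made and C6-B7 has to be broken. The step drawn here, read from left to right, is a transfer of the allyl group from boron to the imine carbon within the adduct of an allylborane with an imine, over a ring of six, giving an aminoborane. The reactant carries formal charges: B7 bears the negative charge and N4 the positive one, and these two atoms are bonded to each other. B7 holds two fluorines and the allyl chain through its methylene end C6; the chain runs from C6 through C2 to the terminal carbon C9, with the double bond between C2 and C9. N4 holds a cyanomethyl group and is double-bonded to C3, a methylene carbon. In the product, C3 is joined to C9; C2-C6 rises to a double bond, C9-C2 drops to a single bond, and N4-C3 drops to a single bond. C6 is now the methylene end of the alkene and has no bond to boron. B7 has three neighbours, the two fluorines and N4, and neither B7 nor N4 bears a formal charge. The ring of six at the saddle point is a chair.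

A barrier is counted from the reactant at its lowest located minimum; every barrier here is an electronic energy at B3LYP-D3(BJ)/def2-SVP; nothing was optimised in a solvent model: the gas-phase geometries are kept, and the energy in such a model is computed on them as they are. From the gas phase to a conductor-like polarizable continuum model of toluene this step's barrier goes from 3.3 kcal/mol to 3.7 kcal/mol: the change of medium shifts the barrier by +0.4 kcal/mol. With 81 steps of this class counted, this change of medium moves the barrier by +1.2 kcal/mol in the median; +0.5 kcal/mol to +1.8 kcal/mol covers eight of ten steps; this step belongs to those counted and lies below that span. When a further step of the class is taken up, add 1.2 kcal/mol to the value in the gas phase, and the result estimates that step's barrier in the conductor-like model of toluene, in most cases within 0.7 kcal/mol (so far does the span reach from its median); that margin is on the change of medium alone; the margin of this class is larger than half of its median shift (0.7 kcal/mol against 1.2 kcal/mol): in eight of ten counted steps the barrier shifts the same way, by +0.5 kcal/mol at one end and +1.8 kcal/mol at the other. For the step at hand, 3.3 kcal/mol plus 1.2 kcal/mol gives 4.5 kcal/mol; computed in the conductor-like model of toluene, the barrier is 3.7 kcal/mol, a distance of 0.8 kcal/mol, outside the margin; with nothing added the gap would be 0.4 kcal/mol: on this step the rule does worse than leaving the barrier as it is.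

How often such an estimate holds was counted on some computed cases of the class; for further cases it may hold less often.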